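`C[C:9]#[N+:6][N-:5]/[CH:7]=[N:8]/c1ccc(Cl)cc1`

Start with the bonds to make and break: what becomes of C9-N8, C9-N6, N5-C7 and C7-N8 in `C[C:9]#[N+:6][N-:5]/[CH:7]=[N:8]/c1ccc(Cl)cc1>>C[c:9]1[n:6][n:5][cH:7][n:8]1-c1ccc(Cl)cc1`? As drawn, from left to right, this step is a ring closure of an N-imidoyl nitrile imine to a 4H-1,2,4-triazole. The starting material is one open chain. C9 carries a methyl group and is drawn with a triple bond to N6, which bears the formal plus charge. N6 is joined by a single bond to N5, which bears the formal minus charge. N5 is joined by a single bond to C7, a carbon with one hydrogen, and C7 is drawn double to N8. N8 carries the para-chlorophenyl group and has no bond to C9. The two ends of the chain are C9 and N8. The one bond to make is C9-N8, and it closes the chain. No atom leaves and no connection is cut. The rest is a change of drawn bond order. C9-N6 goes from triple to double. C7-N8 drops to a single bond. N5-C7 rises to a double bond. What is new in the product is a neutral five-membered ring, with both formal charges gone, and N8 now bears three single bonds: to C9, to C7 and to the chlorophenyl ring. The two barriers are taken from the reactant at its lowest located minimum; one level serves throughout, B3LYP-D3(BJ)/def2-SVP, for geometries and harmonic frequencies too; free energies are for an ideal gas at 1 atm, 298.15 K; in this class one molecule passes through the saddle point. A free energy of activation holds more than the electronic barrier: the changes in zero-point energy and thermal enthalpy, and the entropy change times minus the temperature. This step has an electronic barrier of 6.2 kcal/mol; in free energy it stands at 6.6 kcal/mol: a correction of +0.4 kcal/mol. One molecule keeps its translation and nearly all its rotation: the entropy term alone comes to +1.5 kcal/mol. 65 steps of the class are counted: their median correction is +0.6 kcal/mol, and four of five run from 0.0 kcal/mol to +1.2 kcal/mol; this step's correction lies inside that range. The class's lesson for a further step: electronic barrier plus 0.6 kcal/mol for the barrier in free energy; a margin of 0.6 kcal/mol covered at least four in five counted steps. Tried on this step: 6.2 kcal/mol and 0.6 kcal/mol add up to 6.8 kcal/mol; the calculation gives 6.6 kcal/mol: 0.2 kcal/mol off, inside the margin.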